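Let's start with what you can read straight off the drawing: `C/[N+:5]([CH2-:9])=[CH:8]\[C:1](C)=O.c1cncc([C:2]#[CH:7])c1>>C[N:5]1[CH2:9][CH:7]=[C:2](c2cccnc2)[C@@H:8]1[C:1](C)=O`. On the left you have two partners. What sits on the reacting atoms of the first one? C8 carries an acetyl group and one hydrogen, and it is doubly bonded to N5. N5 has a formal positive charge and carries a methyl group. C9, the methylene end, is bonded to N5 and has the formal negative charge. And the second partner? Its triple bond runs between C2, which carries the pyridine ring, and C7, which carries a hydrogen. As drawn, from left to right, this step is a 1,3-dipolar cycloaddition of an azomethine ylide to an alkyne. As drawn, two bonds form, C8-C2 and C9-C7. The product carries a five-membered ring with one nitrogen in it, and that ring keeps one carbon-carbon double bond.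

What would you say from these structures alone? The forecaster reasoned that the acetyl group would pull electron density away from C8 and would raise the barrier above that of a bare ylide. The forecaster judged that C9 would react as a naked, carbanion-like carbon. The forecaster argued that the pyridyl ring would make the alkyne somewhat electron-poor. Those two points should work against the acetyl group. The forecaster assumed that the pairing of C9 with C7 would meet little resistance. And where should the step end? The forecaster reasoned that two new carbon-carbon sigma bonds would be paid for by one alkyne pi bond and the weak, charge-separated pi system of the ylide. It thought the product ring would be comfortable, with its double bond conjugated to the pyridyl ring. The forecaster concluded that the step would release heat.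

Now, how high is the climb? Settle the convention for a start: unless something else is named, barriers are counted from the separated molecules and given in electronic energy, in the gas phase, at ωB97M-V/def2-TZVP//B3LYP-D3(BJ)/def2-SVP. The calculation finds a barrier of 2.3 kcal/mol in electronic energy above the separated molecules at ωB97M-V/def2-TZVP//B3LYP-D3(BJ)/def2-SVP in the gas phase. On the height of that climb, the blind forecast of 9.0 kcal/mol for the barrier in electronic energy above the separated molecules at ωB97M-V/def2-TZVP//B3LYP-D3(BJ)/def2-SVP in the gas phase turned out 6.7 kcal/mol too high.

What happens once the nuclei vibrate? Zero-point energy is the vibrational energy that every molecule keeps in its lowest vibrational state. With that term included, you get a barrier of 3.1 kcal/mol in electronic energy with zero-point energy above the separated molecules at ωB97M-V/def2-TZVP//B3LYP-D3(BJ)/def2-SVP in the gas phase. Enthalpy comes next, with a barrier of 2.9 kcal/mol in enthalpy above the separated molecules at ωB97M-V/def2-TZVP//B3LYP-D3(BJ)/def2-SVP in the gas phase. Free energy is the next kind, and here the saddle point has a barrier of 16.2 kcal/mol in free energy (harmonic, 1 atm) above the separated molecules at ωB97M-V/def2-TZVP//B3LYP-D3(BJ)/def2-SVP in the gas phase. A different treatment of the low modes yields a barrier of 16.9 kcal/mol in free energy (low modes after Grimme, 1 atm) above the separated molecules at ωB97M-V/def2-TZVP//B3LYP-D3(BJ)/def2-SVP in the gas phase. And the standard state? The other choice gives a barrier of 14.3 kcal/mol in free energy (harmonic, 1 M) above the separated molecules at ωB97M-V/def2-TZVP//B3LYP-D3(BJ)/def2-SVP in the gas phase. Its counterpart for the low modes is a barrier of 15.0 kcal/mol in free energy (low modes after Grimme, 1 M) above the separated molecules at ωB97M-V/def2-TZVP//B3LYP-D3(BJ)/def2-SVP in the gas phase.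

Where does the step lead? The path ends on a -65.9 kcal/mol reaction energy in electronic energy between the minima at the two ends of the path at ωB97M-V/def2-TZVP//B3LYP-D3(BJ)/def2-SVP in the gas phase. Beside it stands a -60.0 kcal/mol reaction energy in electronic energy between the minima at the two ends of the path at B3LYP-D3(BJ)/def2-SVP in the gas phase. The step also carries a -76.2 kcal/mol reaction energy in electronic energy between the separate, relaxed molecules of the two sides at ωB97M-V/def2-TZVP//B3LYP-D3(BJ)/def2-SVP in the gas phase. The blind forecast of -58.0 kcal/mol for the reaction energy in electronic energy between the separate, relaxed molecules of the two sides at ωB97M-V/def2-TZVP//B3LYP-D3(BJ)/def2-SVP in the gas phase turned out 18.2 kcal/mol too high.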